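`C[S@@:9](=[O:4])[CH2:3][CH2:6]c1ccoc1`

Which bonds does this step make and break, between which named atoms, and what stands at those atoms as drawn?

S9 bears a methyl group and O4 and is bonded to the methylene carbon C3, and the neighbouring methylene carbon C6 bears H6 and a furan ring, joined at the ring's three-position: `C[S@@:9](=[O:4])[CH2:3][CH2:6]c1ccoc1>>C[S:9][OH:4].c1cc([CH:6]=[CH2:3])co1`. As drawn, from left to right, this step is a sulfoxide syn elimination.

The reactant is one molecule, a methyl sulfoxide whose other sulfur substituent is a two-carbon chain ending in the furan ring. The product side holds two molecules. One is methanesulfenic acid, in which S9 has two neighbours, the methyl carbon and O4, and O4 carries the former H6. The other is a furan bearing a vinyl group. H6-O4 forms. Two bonds break: H6-C6 and C3-S9. H6 passes from C6 to O4. The sulfur-oxygen link, drawn double in the reactant, is drawn single in the acid. C6-C3 rises to a double bond, with C3 as the methylene end of the vinyl group and C6 as its ring-bound carbon. S9 is drawn as a stereocentre in the reactant, and the acid has no stereocentre drawn.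

Both levels are run on one set of geometries, from B3LYP-D3(BJ)/def2-SVP; all energies are electronic energies in the gas phase; reaction energies are differences between the separate, relaxed molecules of the two sides. From B3LYP-D3(BJ)/def2-SVP to ωB97M-V/def2-TZVP this step's reaction energy goes from 9.9 kcal/mol to 17.1 kcal/mol: a shift of +7.2 kcal/mol. Within the class, over 87 counted steps, the median shift is +6.2 kcal/mol and eight of ten fall between +4.6 kcal/mol and +7.3 kcal/mol; this step is among those counted and lies inside that span. On a further step of the class, the reaction energy at ωB97M-V/def2-TZVP is estimated as the one at B3LYP-D3(BJ)/def2-SVP plus 6.2 kcal/mol, allowing 1.6 kcal/mol, that span's farthest reach from its median; that margin is on the change of level alone. Applied to this step, the rule turns 9.9 kcal/mol into 16.1 kcal/mol (plus 6.2 kcal/mol), where ωB97M-V/def2-TZVP gives 17.1 kcal/mol; the difference, 1.0 kcal/mol, is inside the margin.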